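`c1c(cccc1-c1c(C)cccc1C)COc1ccc(C[C@@H]([C:9]([O-:3])=O)F)cn1.[Br:6][CH2:1]C=C`

O3-C1 has to form and C1-Br6 has to break, and the whole change is drawn here: `c1c(cccc1-c1c(C)cccc1C)COc1ccc(C[C@@H]([C:9]([O-:3])=O)F)cn1.[Br:6][CH2:1]C=C>>Cc1c(c(ccc1)C)-c1cc(COc2ncc(C[C@@H]([C:9]([O:3][CH2:1]C=C)=O)F)cc2)ccc1.[Br-:6]`. The drawing shows a substitution of halide by a carboxylate. What stands on these atoms? O3 is a carboxylate oxygen on C9, and C9 is bonded to the carbon that bears fluorine. C1 is the methylene carbon of the allyl bromide, bonded to Br6 and to the vinyl group. The pyridine ring and the two further aromatic rings lie several bonds from O3. In the products O3 is bonded to C1, and Br6 is a bromide ion.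

Before trusting any picture of this step, a sceptic needs to know a few things. How long is the bond that must break? The computation returns C1-Br6 of length 1.98 Å at the reactant end. What separates the three reacting atoms at the transition state, and how straight is their line? The optimised structure shows lengths of 2.11 Å for O3-C1 and 2.46 Å for C1-Br6 in the transition state, with O3-C1-Br6 at 169° at the saddle point. For comparison, the ester group carries O3-C1 of length 1.47 Å at the product end.

Lengths alone do not tell how much bonding each contact holds. Here, the charges and the Wiberg bond orders come from GFN2-xTB. The calculation assigns a bond order of 0.26 for O3-C1 at the saddle point, beside a bond order of 0.50 for C1-Br6. Does the carboxylate's own C9-O3 bond take part? The computed structure shows a bond order of 1.43 for C9-O3. Which partner gives up electrons? In the calculation, the substrate has given up charge at the transition state, and the allyl bromide has taken up charge at the transition state.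

One question remains: how high is the step? For the answer, the zero is the complex of both partners, with gas-phase free energy (low modes after Grimme, 298 K, 1 atm), unless said otherwise. The energies and coordinates stem from OrbMol v2, a neural network potential. This step carries a 13.1 kcal/mol barrier. The path started from a single initial conformer. The potential was trained to match ωB97M-V in def2-TZVPD.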